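Notes to self, straight off the drawing: `CO[C:8]1=[C:9](C(C)=O)[C@@H:1]2CC[C@H:2]1[C:6]2=[O:3]>>CO[C:8]1=[CH:2]CC[CH:1]=[C:9]1C(C)=O.[C-:6]#[O+:3]`. C6 is a ketone carbon, double-bonded to O3 and bonded to both C1 and C2, and each of those two carbons carries one hydrogen. C1 is bonded to C9, which holds an acetyl group, and C2 is bonded to C8, which holds a methoxy group. The step drawn here, read from left to right, is a cheletropic loss of carbon monoxide from a cyclic ketone to a diene. The left side is a single bicyclic ketone: a double bond joins C8 and C9, two methylene groups link C1 and C2, and C6 is the one-carbon bridge between them. The right side holds two molecules. One is a six-membered ring with two carbon-carbon double bonds, separated by one single bond. The other is carbon monoxide, made up of C6 and O3. C1-C6 and C2-C6 break. No two atoms that stand apart on the left are bonded on the right. C1-C9 rises to a double bond, C8-C2 rises to a double bond, and C9-C8 drops to a single bond. C6-O3 is drawn double in the ketone and triple in carbon monoxide. In the diene, the C1-C9 double bond has a hydrogen on C1 and the acetyl group on C9, and the C8-C2 double bond has the methoxy group on C8 and a hydrogen on C2. The two levels differ in how the energy is computed, not in the structures: the geometries are those of B3LYP-D3(BJ)/def2-SVP; by reaction energy is meant the difference between the separate, relaxed molecules of the two sides; the comparison is of electronic energies in the gas phase. From B3LYP/def2-SVP to B3LYP-D3(BJ)/def2-SVP this step's reaction energy goes from 9.6 kcal/mol to 13.7 kcal/mol; that is a shift of +4.1 kcal/mol. For this class (454 counted steps), the same change of level shifts the reaction energy by +3.7 kcal/mol in the median, by +2.7 kcal/mol to +4.2 kcal/mol in eight of ten; this step, one of those counted, lies inside that span. Given a further step of the class, add 3.7 kcal/mol to its reaction energy at B3LYP/def2-SVP to estimate the one at B3LYP-D3(BJ)/def2-SVP, give or take 1.0 kcal/mol, that span's farthest reach from its median; it is the shift's spread that the margin measures: how near either level comes to the true value is another matter. Worked on this step, 9.6 kcal/mol plus 3.7 kcal/mol makes 13.3 kcal/mol; the value computed at B3LYP-D3(BJ)/def2-SVP is 13.7 kcal/mol, 0.4 kcal/mol away, inside the margin.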